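Two bonds have to be made in `Cl[c:1]1o[cH:6][cH:3][cH:2]1.FC(F)[CH:7]=[O:5]>>FC(F)[C@H:7]1[C@:1]2(Cl)O[C@@H:6]([CH:3]=[CH:2]2)[O:5]1`: C1-C7 forms and C6-O5 forms. Neither partner is drawn losing a bond outright; the other changes are changes of order. C7-O5 drops to a single bond, C1-C2 drops to a single bond, C3-C6 drops to a single bond, and C2-C3 rises to a double bond. C1 keeps its chlorine and C7 keeps the difluoromethyl group. The ring oxygen stays bonded to C1 and to C6, and it ends up as a bridge between those two carbons.

As drawn, from left to right, this step is a hetero-Diels-Alder reaction of a diene with a heterodienophile. At the transition state the reacting atoms form a ring of six atoms, and the arrangement is endo, with the difluoromethyl group as the reference.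

How high is the saddle point between these two ends? In what follows, the level is ωB97M-V/def2-TZVP//B3LYP-D3(BJ)/def2-SVP in the gas phase, the energies are given in electronic energy and a barrier is counted from the separated molecules, unless something else is named. The step has an 18.4 kcal/mol barrier in electronic energy above the separated molecules at ωB97M-V/def2-TZVP//B3LYP-D3(BJ)/def2-SVP in the gas phase.

From where is that height counted, and is there another place to count from? The two partners also form a complex, and this gives a second zero. From that complex the step has a 22.6 kcal/mol barrier in electronic energy above the complex of the two partners at ωB97M-V/def2-TZVP//B3LYP-D3(BJ)/def2-SVP in the gas phase.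

How far apart do the two zeros lie at the level of the geometries? The question can be put directly to the optimised structures. Counted from the complex of the two partners the barrier in electronic energy at B3LYP-D3(BJ)/def2-SVP in the gas phase is 6.6 kcal/mol higher than counted from the separated molecules. Keep basis-set superposition in mind: with a double-zeta basis, partners that sit close use each other's basis functions, so the complex and the saddle point both come out a few kcal/mol too low relative to the separated molecules.

What do other levels make of the same structures? The geometries now stay fixed, and only the energy evaluation changes from one entry to the next. Side by side, the barrier in electronic energy above the separated molecules in the gas phase, always with the saddle point and the minima on both sides as optimised at B3LYP-D3(BJ)/def2-SVP, comes to 16.2 kcal/mol at B3LYP-D3(BJ)/def2-SVP, 12.7 kcal/mol at PBE0-D3(BJ)/def2-SVP, 18.3 kcal/mol at ωB97X-D/def2-SVP, 22.2 kcal/mol at ωB97X-D/def2-TZVP and 18.4 kcal/mol at ωB97M-V/def2-TZVP.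

How large is each shift against the level on which the geometries were optimised? Taking the entries one at a time, going from B3LYP-D3(BJ)/def2-SVP to PBE0-D3(BJ)/def2-SVP//B3LYP-D3(BJ)/def2-SVP, in electronic energy in the gas phase, lowers the barrier, counted from the separated molecules, by 3.5 kcal/mol. On the same reference, going from B3LYP-D3(BJ)/def2-SVP to ωB97X-D/def2-SVP//B3LYP-D3(BJ)/def2-SVP, in electronic energy in the gas phase, raises the barrier, counted from the separated molecules, by 2.1 kcal/mol. Likewise, going from B3LYP-D3(BJ)/def2-SVP to ωB97X-D/def2-TZVP//B3LYP-D3(BJ)/def2-SVP, in electronic energy in the gas phase, raises the barrier, counted from the separated molecules, by 6.0 kcal/mol.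

One question remains: where does the step lead, once both new bonds stand in the product `FC(F)[C@@H]1O[C@@H]2C=C[C@@]1(Cl)O2`?

The step ends with a reaction energy that comes to -0.9 kcal/mol in electronic energy between the minima at the two ends of the path at ωB97M-V/def2-TZVP//B3LYP-D3(BJ)/def2-SVP in the gas phase.

The path also shows a reaction energy that comes to 5.3 kcal/mol in electronic energy between the minima at the two ends of the path at B3LYP-D3(BJ)/def2-SVP in the gas phase.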